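The bonds to be made and broken stand in the labelled drawing that we put on the board: `[CH3:1][OH:9].CCOC(C)(C)[CH:3]=[O:5]>>[CH2:1]=[O:9].CCOC(C)(C)[CH2:3][OH:5]`. Two bonds form, H1-C3 and H9-O5. Two bonds break, H1-C1 and O9-H9. Let us read the atoms slowly. On the left we have the alcohol `[CH3:1][OH:9]`, and beside it `CCOC(C)(C)[CH:3]=[O:5]`, where C3 carries the carbonyl oxygen O5 and is joined to a carbon with two methyl groups and an ethoxy group. H1 goes from C1 to C3, and H9 goes from O9 to O5. C1-O9 rises to a double bond, and C3-O5 drops to a single bond. That leaves us with `C=O` and `CCOC(C)(C)CO` on the right. The step drawn here, read from left to right, is an uncatalysed transfer of two hydrogens from an alcohol to a carbonyl group.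

We optimise the saddle point and the minima on both sides at B3LYP-D3(BJ)/def2-SVP in the gas phase, and we call that the geometry's own level. Every other level on our board is a single point on those geometries. So we have two open questions. How high does the saddle point stand above the two separated molecules? And what number does each of the other levels put on it?

For what comes now, energies are given in electronic energy at B3LYP-D3(BJ)/def2-SVP in the gas phase, unless something else is named, and a barrier is counted from the separated molecules. The geometry's own level gives us a barrier of 19.5 kcal/mol in electronic energy above the separated molecules at B3LYP-D3(BJ)/def2-SVP in the gas phase.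

Let us change the basis set and leave the rest of the level's name alone. Now we read a barrier of 23.7 kcal/mol in electronic energy above the separated molecules at B3LYP-D3(BJ)/6-31G(d)//B3LYP-D3(BJ)/def2-SVP in the gas phase. A third basis set comes next, and with it the board carries a barrier of 25.4 kcal/mol in electronic energy above the separated molecules at B3LYP-D3(BJ)/def2-TZVP//B3LYP-D3(BJ)/def2-SVP in the gas phase. Our last level keeps that third basis set and has another density functional. There we write down a barrier of 28.8 kcal/mol in electronic energy above the separated molecules at ωB97M-V/def2-TZVP//B3LYP-D3(BJ)/def2-SVP in the gas phase.

Now the reaction energies, which compare the two sides of the drawing with no saddle point involved. We start again at the geometry's own level, with a reaction energy of 1.5 kcal/mol in electronic energy between the separate, relaxed molecules of the two sides at B3LYP-D3(BJ)/def2-SVP in the gas phase. The second basis set brings a reaction energy of 2.3 kcal/mol in electronic energy between the separate, relaxed molecules of the two sides at B3LYP-D3(BJ)/6-31G(d)//B3LYP-D3(BJ)/def2-SVP in the gas phase. With the third basis set we note a reaction energy of 3.4 kcal/mol in electronic energy between the separate, relaxed molecules of the two sides at B3LYP-D3(BJ)/def2-TZVP//B3LYP-D3(BJ)/def2-SVP in the gas phase. The other density functional gives us a reaction energy of 2.6 kcal/mol in electronic energy between the separate, relaxed molecules of the two sides at ωB97M-V/def2-TZVP//B3LYP-D3(BJ)/def2-SVP in the gas phase.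

We return to the barrier and ask one last question. How large is the shift of each level against the geometry's own level? We take the levels in the same order as before. For the second basis set, in electronic energy in the gas phase, the change from B3LYP-D3(BJ)/def2-SVP to B3LYP-D3(BJ)/6-31G(d)//B3LYP-D3(BJ)/def2-SVP raises the barrier, counted from the separated molecules, by 4.2 kcal/mol. For the third, in electronic energy in the gas phase, the change from B3LYP-D3(BJ)/def2-SVP to B3LYP-D3(BJ)/def2-TZVP//B3LYP-D3(BJ)/def2-SVP raises the barrier, counted from the separated molecules, by 5.9 kcal/mol. And for the level with the other density functional, in electronic energy in the gas phase, the change from B3LYP-D3(BJ)/def2-SVP to ωB97M-V/def2-TZVP//B3LYP-D3(BJ)/def2-SVP raises the barrier, counted from the separated molecules, by 9.3 kcal/mol.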